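Let us start with what stands on the board. In `CCO[C:5](=[O:9])[CH2:8][Si:7](C)(C)C` the methylene carbon C8 sits between two groups: on one side the ester carbon C5, which bears the ethoxy group and the carbonyl oxygen O9, on the other the silicon Si7 with its three methyl groups. In `CCO[C:5]([O:9][Si:7](C)(C)C)=[CH2:8]` the same silicon stands on O9, and C8 has become a terminal methylene end. So we read the changes off the drawing. Si7-O9 forms. Si7-C8 breaks. C8-C5 rises to a double bond, and C5-O9 drops to a single bond. Everything happens inside one molecule.

What would we say with no computer at hand? The forecaster reasoned that the bond from silicon to oxygen is stronger than the bond from silicon to carbon that is given up. It thought that trading the carbonyl pi bond for an alkene pi bond would cost some of that back. The forecaster argued that the ethoxy group on C5 should stabilise the new double bond, so it expected the product to lie below the reactant. For the climb, the forecaster pictured silicon bridging C8 and O9 in a four-membered arrangement. It reasoned that silicon tolerates a fifth neighbour and that the oxygen lone pair could coordinate it, which should ease the shift. It also thought that the silicon-carbon bond and the carbonyl pi bond would both have to be weakened at the saddle point.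

Now we need an energy, and a convention for it: barriers are counted from the reactant at its lowest located minimum; unless something else is named they are given in electronic energy, in the gas phase, at ωB97M-V/def2-TZVP//B3LYP-D3(BJ)/def2-SVP. For our silyl shift the calculation gives a barrier in electronic energy above the reactant at its lowest located minimum at ωB97M-V/def2-TZVP//B3LYP-D3(BJ)/def2-SVP in the gas phase that comes to 36.3 kcal/mol. The blind forecast of 30.0 kcal/mol for the barrier in electronic energy above the reactant at its lowest located minimum at ωB97M-V/def2-TZVP//B3LYP-D3(BJ)/def2-SVP in the gas phase lies 6.3 kcal/mol under the calculated value. As for the balance between the two sides, the blind forecast of -9.0 kcal/mol for the reaction energy in electronic energy between the separate, relaxed molecules of the two sides at ωB97M-V/def2-TZVP//B3LYP-D3(BJ)/def2-SVP in the gas phase lies 12.0 kcal/mol under the calculated value.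

From where do we count? The path's own starting minimum is a second zero, and from it we get a barrier in electronic energy above the minimum at the reactant end of the path at ωB97M-V/def2-TZVP//B3LYP-D3(BJ)/def2-SVP in the gas phase that comes to 36.3 kcal/mol.

Next we keep the geometries and change the level: on the geometries optimised at B3LYP-D3(BJ)/def2-SVP, the saddle point's and those of the minima on both sides, the barrier in electronic energy above the reactant at its lowest located minimum in the gas phase comes to 40.0 kcal/mol at B3LYP-D3(BJ)/def2-SVP, 39.5 kcal/mol at B3LYP/6-31G(d), 39.3 kcal/mol at B3LYP-D3(BJ)/6-31G(d), 37.1 kcal/mol at PBE0-D3(BJ)/def2-TZVP and 36.3 kcal/mol at ωB97M-V/def2-TZVP. Against the geometry's own level, going from B3LYP-D3(BJ)/def2-SVP to B3LYP/6-31G(d)//B3LYP-D3(BJ)/def2-SVP, in electronic energy in the gas phase, moves the barrier, counted from the reactant at its lowest located minimum, by 0.5 kcal/mol, which counts as about the same. With the dispersion-corrected variant in that basis, going from B3LYP-D3(BJ)/def2-SVP to B3LYP-D3(BJ)/6-31G(d)//B3LYP-D3(BJ)/def2-SVP, in electronic energy in the gas phase, moves the barrier, counted from the reactant at its lowest located minimum, by 0.7 kcal/mol, which counts as about the same. Finally, going from B3LYP-D3(BJ)/def2-SVP to PBE0-D3(BJ)/def2-TZVP//B3LYP-D3(BJ)/def2-SVP, in electronic energy in the gas phase, lowers the barrier, counted from the reactant at its lowest located minimum, by 2.9 kcal/mol.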